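Exam question: what does the step `N#CC[C:1](CC#N)=[C:7]=O.FC(F)(F)[C:2]#[CH:8]>>N#CC[C:1]1(CC#N)[C:7](=O)[CH:8]=[C:2]1C(F)(F)F` make of its two molecules, bond by bond, and where does this step stand in its class?

Two cyanomethyl groups sit on C1 of the ketene `N#CC[C:1](=[C:7]=O)CC#N`, each a methylene carbon bearing a cyano group; C1 is doubly bonded to C7, and C7 is doubly bonded to the oxygen. In the alkyne `[CH:8]#[C:2]C(F)(F)F`, a triple bond joins C2 to C8; C2 bears a trifluoromethyl group and C8 a hydrogen. As drawn, from left to right, this step is a [2+2] cycloaddition of a ketene with an alkyne to a cyclobutenone.

The product is `N#CC[C:1]1(CC#N)[C:7](=O)[CH:8]=[C:2]1C(F)(F)F`, and it holds one four-membered ring, all of its atoms carbon. Two bonds form: C1-C2 joins the carbon with the two cyanomethyl groups to the carbon with the trifluoromethyl group, and C7-C8 joins the central carbon of the ketene to the carbon with the hydrogen. As drawn, no bond breaks. C1-C7 drops to a single bond, and C8-C2 drops to a double bond. In the ring, C7 is a carbonyl carbon between C1 and C8, with its oxygen outside the ring. C1 has four carbon neighbours: C7, C2 and the two methylene carbons. Each cyano group is separated from the ring by a methylene carbon. The trifluoromethyl group and the two cyanomethyl groups stand on neighbouring ring atoms, and the hydrogen stands on the ring atom next to the carbonyl carbon.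

Reaction energies are differences between the separate, relaxed molecules of the two sides; both levels are run on one set of geometries, from B3LYP-D3(BJ)/def2-SVP; the comparison is of electronic energies in the gas phase. The reaction energy of this step is -51.5 kcal/mol at B3LYP-D3(BJ)/def2-SVP, -42.5 kcal/mol at B3LYP-D3(BJ)/def2-TZVP: a shift of +9.0 kcal/mol. Among the 108 steps counted for this class, the same change of level shifts the reaction energy by +7.3 kcal/mol in the median, by +6.0 kcal/mol to +9.0 kcal/mol in eight of ten; this step is among those counted and lies at the upper end of that span. As to a further step of the class, the reaction energy at B3LYP-D3(BJ)/def2-TZVP is estimated as the one at B3LYP-D3(BJ)/def2-SVP plus 7.3 kcal/mol, give or take 1.7 kcal/mol (how far that span reaches from its median); what the margin covers is the shift's spread among the counted steps, not the error of either level. Applied to this step, the rule turns -51.5 kcal/mol into -44.2 kcal/mol (plus 7.3 kcal/mol); at B3LYP-D3(BJ)/def2-TZVP the calculation gives -42.5 kcal/mol, 1.7 kcal/mol away, inside the margin; the rule aside, 9.0 kcal/mol separates the value at B3LYP-D3(BJ)/def2-SVP from the value at B3LYP-D3(BJ)/def2-TZVP.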